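The reacting atoms of this chain carry few groups, and the drawing shows them all: `FC(F)(F)O[C:6](COC/[CH:2]=[CH:3]/[CH:8]=[CH2:5])=[CH2:7]>>FC(F)(F)O[C@:6]12COC[C@@H:2]1[CH:3]=[CH:8][CH2:5][CH2:7]2`. C6 carries the trifluoromethoxy group and a methylene of the tether, and C7 next to it is a bare methylene end. C2 carries the other tether methylene, and C5 is a methylene end as well. The tether between C2 and C6 runs through a carbon, an oxygen and a carbon. C3 and C8 stand between C2 and C5 in the diene chain, each with one hydrogen.

As drawn, from left to right, this step is an intramolecular Diels-Alder reaction.

Which bonds change as drawn? Two bonds form, C5-C7 and C2-C6. C8-C3 rises to a double bond. C5-C8 drops to a single bond, C3-C2 drops to a single bond and C7-C6 drops to a single bond. The drawn product holds a six-membered carbocycle fused to a five-membered ring that contains the oxygen. The ring fusion at the saddle point is trans.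

What would one expect from these groups? The forecaster reasoned that the three fluorines would pull back the donation of the ether oxygen into C7-C6. It judged that the reaction would behave largely like an unactivated cycloaddition, and it guessed a barrier to match. The forecaster argued that the load of groups on C6 would make C2-C6 lag. It expected the bond between the two unsubstituted methylene ends to run ahead. The forecaster pictured one motion with no intermediate, and it expected a central transition state on a path of one stage.

Now to the path, from the reactant end onward. The atoms to watch are C5 and C7, and C2 and C6. Energies are given in electronic energy at B3LYP-D3(BJ)/def2-SVP in the gas phase and a barrier is counted from the minimum at the reactant end of the path, unless something else is named, and by bond order is meant the Wiberg bond order in the IAO basis. For these four atoms, the point at 3% of the stretch of the path in which the bonds change has an electronic energy at B3LYP-D3(BJ)/def2-SVP in the gas phase of 10.6 kcal/mol above the minimum at the reactant end of the path, with 2.77 Å for C5-C7 (bond order 0.06), 2.61 Å for C2-C6 (0.05).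

Where does the transition state lie? The transition state lies at 47% of the stretch of the path in which the bonds change. The blind forecast that the transition state would be central does not hold: early or late is judged here by the bond orders: on average the two forming bonds have come 35% of their way at the transition state (early under 40%, late over 60%), which makes it early; the place on the way, in per cent of the stretch, is a second measure.

How high is the climb? The calculation gives a 24.6 kcal/mol barrier above the minimum at the reactant end of the path, in electronic energy at ωB97M-V/def2-TZVP//B3LYP-D3(BJ)/def2-SVP in the gas phase. The path's own figure is a 20.2 kcal/mol barrier above the minimum at the reactant end of the path, in electronic energy at B3LYP-D3(BJ)/def2-SVP in the gas phase. The blind forecast of 25.0 kcal/mol for the barrier in electronic energy above the minimum at the reactant end of the path at B3LYP-D3(BJ)/def2-SVP in the gas phase came out 4.8 kcal/mol too high.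

Do C5-C7 and C2-C6 change together or one after the other? C5-C7 reaches half of its change at 54% of the stretch of the path in which the bonds change, and C2-C6 reaches half of its change at 58% of that stretch. On the sequence of these two bonds, the blind forecast that C5-C7 would change before C2-C6 along the path stays open: the calculation does not settle it. The forecast that the path would run in one stage holds: along the path the bonds change in one stage.

What stands at C5-C7 and C2-C6 beyond the saddle point? Here the point at 74% of the stretch of the path in which the bonds change has an electronic energy at B3LYP-D3(BJ)/def2-SVP in the gas phase of 5.5 kcal/mol above the minimum at the reactant end of the path, with 1.90 Å for C5-C7 (bond order 0.82), 1.95 Å for C2-C6 (0.69).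

The point at 74% of that stretch is not the path's end: its energy stands 40.9 kcal/mol above the minimum at the product end of the path. The step has a -35.4 kcal/mol reaction energy between the minima at the two ends of the path, in electronic energy at B3LYP-D3(BJ)/def2-SVP in the gas phase.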